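`[H]/[N:3]=[C:7](\C)C(C)(C)[C:5](C)([OH:1])[CH3:6]`

Two bonds have to be made, C6-C7 and N3-H1, and two have to be given up, C5-C6 and O1-H1. The starting material is `[H]/[N:3]=[C:7](\C)C(C)(C)[C:5](C)([OH:1])[CH3:6]`, a tertiary alcohol with an imine two carbons away, the two functions held apart by a quaternary carbon that carries two methyl groups. The product is `CC(C)([C:7](C)([NH2:3])[CH3:6])[C:5](C)=[O:1]`, a methyl ketone next to the same quaternary carbon, now with a tertiary amine carbon on the other side. Reading the labels across the arrow, the hydroxyl hydrogen H1 goes from O1 to the imine nitrogen N3, and the methyl group C6 leaves the carbinol carbon C5 and ends up on the imine carbon C7. Alongside this, C5-O1 rises to a double bond and C7-N3 drops to a single bond. The reacting atoms O1, H1, N3, C7, C6 and C5 form a ring of six atoms at the transition state.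

A methyl group moving from one carbon to another is an unusual thing to ask of a molecule, which leaves several questions open. Does the hydrogen move in the same motion as the methyl group, or is one of them done while the other is still in transit? Where on the path does the top of the hill lie? And how high is that hill?

Two conventions before any numbers: by bond order is meant the Wiberg bond order in the IAO basis, and barriers are counted from the minimum at the reactant end of the path; unless something else is named they are given in electronic energy, in the gas phase, at B3LYP-D3(BJ)/def2-SVP.

The place to look at the outset is the hydrogen H1 between its two heteroatoms, with an eye on how the methyl carbon C6 stands toward C5 and C7. In the calculation, at 25% of the stretch of the path in which the bonds change the electronic energy at B3LYP-D3(BJ)/def2-SVP in the gas phase is 47.8 kcal/mol above the minimum at the reactant end of the path, with C6-C7 at 2.51 Å (bond order 0.06), N3-H1 at 1.17 Å (0.59), C5-C6 at 1.94 Å (0.73), O1-H1 at 1.42 Å (0.30).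

That raises the question of sequence for the hydrogen and the new carbon-carbon bond. On this the computed path is clear: along the path N3-H1 changes before C6-C7.

Next comes the summit itself. As for its position, the transition state comes at 45% of the stretch of the path in which the bonds change. The climb to it comes out as a barrier in electronic energy above the minimum at the reactant end of the path at B3LYP-D3(BJ)/def2-SVP in the gas phase that comes to 55.0 kcal/mol. A single-point energy on the same geometries gives a barrier in electronic energy above the minimum at the reactant end of the path at ωB97M-V/def2-TZVP//B3LYP-D3(BJ)/def2-SVP in the gas phase that comes to 60.6 kcal/mol.

What remains to follow on the product side is the methyl carbon C6: how it stands between the carbon it is leaving and the carbon that receives it, and what is left of the contact of H1 with O1. Past the summit, at 74% of the stretch of the path in which the bonds change the electronic energy at B3LYP-D3(BJ)/def2-SVP in the gas phase is 43.0 kcal/mol above the minimum at the reactant end of the path, with C6-C7 at 2.13 Å (bond order 0.66), N3-H1 at 1.02 Å (0.84), C5-C6 at 2.39 Å (0.10), O1-H1 at 1.83 Å (0.07).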